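The ring of `C[c:4]1[n:2][n:5][cH:3][n:8][n:7]1` holds four nitrogens and two carbons: C4 carries a methyl group, and C3, opposite it, carries only hydrogen. In the alkene `[CH2:6]=[CH:1]C1CCC1`, C1 bears the cyclobutyl ring and C6 is a methylene end. C4-C6 and C3-C1 form, C1-C6 drops to a single bond, and the adduct `C[C@:4]12[CH2:6][C@@H:1](C3CCC3)[C@H:3]([N:8]=[N:7]1)[N:5]=[N:2]2` has N2-N5 and N7-N8 drawn as double bonds.

As drawn, from left to right, this step is a Diels-Alder reaction of an azine with an alkene.

The forecaster reasoned that the four nitrogens made the ring electron-poor. It reasoned that the cyclobutyl group was a mild donor on the alkene. The methyl group on C4 was expected to deactivate the ring slightly. The forecaster reasoned that a terminal alkene with only an alkyl group was a weaker partner than a strained or electron-rich one. For the energy of reaction, the forecaster reasoned that two pi bonds were traded for two new sigma bonds at the price of the ring's delocalisation. The forecaster judged that price small, and it expected a clearly exothermic step.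

The height of the saddle point is the next question. What follows is electronic energy at ωB97M-V/def2-TZVP on geometries from B3LYP-D3(BJ)/def2-SVP in the gas phase wherever nothing else is named, with each barrier counted from the separated molecules. The calculation arrives at an 11.5 kcal/mol barrier in electronic energy above the separated molecules at ωB97M-V/def2-TZVP//B3LYP-D3(BJ)/def2-SVP in the gas phase. On the height of the climb, the blind forecast of 23.0 kcal/mol for the barrier in electronic energy above the separated molecules at ωB97M-V/def2-TZVP//B3LYP-D3(BJ)/def2-SVP in the gas phase came out 11.5 kcal/mol too high. For the adduct, the computed balance is a reaction energy in electronic energy between the separate, relaxed molecules of the two sides at ωB97M-V/def2-TZVP//B3LYP-D3(BJ)/def2-SVP in the gas phase that comes to -27.5 kcal/mol. The blind forecast of -21.0 kcal/mol for the reaction energy in electronic energy between the separate, relaxed molecules of the two sides at ωB97M-V/def2-TZVP//B3LYP-D3(BJ)/def2-SVP in the gas phase came out 6.5 kcal/mol too high.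

One saddle point can carry several barriers, according to the kind of energy quoted. Zero-point energy is the vibrational energy that a molecule retains even in its lowest vibrational state. With this term included, the saddle point stands at a 13.5 kcal/mol barrier in electronic energy with zero-point energy above the separated molecules at ωB97M-V/def2-TZVP//B3LYP-D3(BJ)/def2-SVP in the gas phase. On the geometry's own level, going from electronic energy to electronic energy with zero-point energy at B3LYP-D3(BJ)/def2-SVP in the gas phase raises the barrier, counted from the separated molecules, by 2.1 kcal/mol. The enthalpy scale gives a 12.5 kcal/mol barrier in enthalpy above the separated molecules at ωB97M-V/def2-TZVP//B3LYP-D3(BJ)/def2-SVP in the gas phase. Free energy brings a 27.8 kcal/mol barrier in free energy (harmonic, 1 atm) above the separated molecules at ωB97M-V/def2-TZVP//B3LYP-D3(BJ)/def2-SVP in the gas phase. The matching step on the geometry's own level is this: going from electronic energy to free energy (harmonic, 1 atm) at B3LYP-D3(BJ)/def2-SVP in the gas phase raises the barrier, counted from the separated molecules, by 16.3 kcal/mol. Treating the low modes by the Grimme scheme gives a 27.9 kcal/mol barrier in free energy (low modes after Grimme, 1 atm) above the separated molecules at ωB97M-V/def2-TZVP//B3LYP-D3(BJ)/def2-SVP in the gas phase. A change of standard state yields a 25.9 kcal/mol barrier in free energy (harmonic, 1 M) above the separated molecules at ωB97M-V/def2-TZVP//B3LYP-D3(BJ)/def2-SVP in the gas phase. With both changes in place, the figure is a 26.0 kcal/mol barrier in free energy (low modes after Grimme, 1 M) above the separated molecules at ωB97M-V/def2-TZVP//B3LYP-D3(BJ)/def2-SVP in the gas phase.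

The geometries can also stay fixed while the energy method changes. With the saddle point and the minima on both sides kept as optimised at B3LYP-D3(BJ)/def2-SVP, the barrier in electronic energy above the separated molecules in the gas phase comes to 7.6 kcal/mol at B3LYP-D3(BJ)/def2-SVP, 6.7 kcal/mol at B3LYP-D3(BJ)/6-31G(d), 4.1 kcal/mol at PBE0-D3(BJ)/def2-SVP, 11.1 kcal/mol at ωB97X-D/6-311+G(d,p) and 11.5 kcal/mol at ωB97M-V/def2-TZVP. Taken one at a time against the geometry's own level, the changes run as follows. In electronic energy in the gas phase, the change from B3LYP-D3(BJ)/def2-SVP to B3LYP-D3(BJ)/6-31G(d)//B3LYP-D3(BJ)/def2-SVP moves the barrier, counted from the separated molecules, by 0.9 kcal/mol, which counts as about the same. Next, in electronic energy in the gas phase, the change from B3LYP-D3(BJ)/def2-SVP to PBE0-D3(BJ)/def2-SVP//B3LYP-D3(BJ)/def2-SVP lowers the barrier, counted from the separated molecules, by 3.5 kcal/mol. Finally, in electronic energy in the gas phase, the change from B3LYP-D3(BJ)/def2-SVP to ωB97X-D/6-311+G(d,p)//B3LYP-D3(BJ)/def2-SVP raises the barrier, counted from the separated molecules, by 3.5 kcal/mol.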